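In `CN1[CH2:5][CH:4]=[C:6](c2cccc([N+](=O)[O-])c2)[CH2:3]1>>Cn1[cH:5][cH:4][c:6](-c2cccc([N+](=O)[O-])c2)[cH:3]1.[H][H]`, H5-H3 forms. H5-C5 and C3-H3 break. As drawn, from left to right, this step is a loss of dihydrogen from a five-membered ring (a 1,4-elimination across the ring).

The reactant, `CN1[CH2:5][CH:4]=[C:6](c2cccc([N+](=O)[O-])c2)[CH2:3]1`, has a five-membered ring of one nitrogen and four carbons, taken in the order C5, C4, C6, C3 from one side of the nitrogen round to the other. The nitrogen carries a methyl group and bears no hydrogen. C5 and C3 are the two methylene carbons of the ring, and each of them is bonded to the nitrogen. Each bears two hydrogens, of which one leaves: H5 stands on C5 and H3 on C3. The ring's one carbon-carbon double bond joins C4 and C6. C4 bears a single hydrogen. C6 bears none; its substituent is a phenyl ring, joined by a single bond, with a nitro group in the meta position of that phenyl ring. The two ends of the reacting chain differ as drawn: C3 is bonded to C6, the carbon with the aryl group, and C5 is bonded to C4, the carbon with the hydrogen.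

As for the carbon skeleton, C5-C4 rises to a double bond, C6-C3 rises to a double bond, and C4-C6 drops to a single bond. The methyl group, the nitro group and the phenyl ring keep all their bonds as drawn, and the nitrogen stays bonded to C5 and C3. The ring of `Cn1[cH:5][cH:4][c:6](-c2cccc([N+](=O)[O-])c2)[cH:3]1` is a pyrrole, in which C5 and C3 now bear one hydrogen each. The second product is `[H][H]`.

Both barriers count from the reactant at its lowest located minimum, at B3LYP-D3(BJ)/def2-SVP, with geometries and harmonic frequencies of that level, as an ideal gas at 298.15 K and 1 atm; in this class one molecule passes through the saddle point. A Gibbs free energy of activation adds to the electronic barrier the changes in zero-point energy, thermal enthalpy and, times minus the temperature, entropy. 45.6 kcal/mol in electronic energy, 41.6 kcal/mol in free energy: a correction of -4.0 kcal/mol. 159 reactions counted for the class: a median correction of -4.1 kcal/mol, four in five between -4.8 kcal/mol and -3.7 kcal/mol; here it lies inside that range. Among these reactions a correction of -4.1 kcal/mol brought the electronic barrier to the one in free energy, within a margin of 0.7 kcal/mol, in at least four cases in five. For this reaction the median correction gives 41.5 kcal/mol, the computed barrier 41.6 kcal/mol: a gap of 0.1 kcal/mol, inside the margin.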